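Picture what the forecaster had to work with. It had the drawn reactant `C[O:1][C@@H:9](C)[CH2:7][O:3]O`, the drawn product `C[O:1][CH2:7][C@@H:9](C)[O:3]O`, the list of bonds that change, and the kind of calculation that was asked for. It had no geometry of the saddle point and no energy at all.

What do the structures themselves say? In the reactant the methoxy oxygen O1 is bonded to C9, the carbon that bears a methyl group, and the hydroperoxy oxygen O3 is bonded to the methylene carbon C7. In the product the two oxygens have swapped carbons. C9-O3 forms and C7-O1 forms, while C9-O1 breaks and C7-O3 breaks. No bond to hydrogen changes, and the four reacting atoms make a ring of four.

How did the reasoning go from there? The forecaster pictured both oxygens bridging the two carbons at once. The forecaster reasoned that such a bridged arrangement loads two three-centre interactions onto one carbon-carbon bond. It reasoned that neither oxygen has a stabilising partner and that the weak oxygen-oxygen bond offers no delocalisation. From this it expected a very costly climb, above what hydrogen transfers or radical steps would need. The forecaster thought the methyl group on C9 would help either substituent about equally, so the two sides should lie close in energy. A swap between nearly equal sides should then have a central transition state. For O3 it expected the breaking bond to C7 and the forming bond to C9 to be stretched to similar lengths. The forming one should be slightly the longer, because the forecaster thought bond making at the more substituted carbon would be held back.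

Now to the saddle point itself. There the calculation gives lengths of 2.07 Å for C9-O3 and 1.86 Å for C7-O1 and 1.92 Å for C9-O1 and 2.02 Å for C7-O3 at the transition state. How much bonding is left in those contacts? A word on definitions: charges are IAO charges and bond orders are Wiberg bond orders in the IAO basis, at B3LYP-D3(BJ)/def2-SVP on the data set's geometries. For the hydroperoxy oxygen the calculation gives C9-O3 with a bond order of 0.29 at the transition state and C7-O3 with a bond order of 0.34. For the methoxy oxygen it gives C7-O1 with a bond order of 0.45 and C9-O1 with a bond order of 0.40. Over the whole ring, on average the four forming and breaking bonds stand at 50% of their change in bond order.

How high does all this lie? For the energies, the level is B3LYP-D3/TZVP in the gas phase and the energies are given in electronic energy, unless something else is named; a barrier is counted from the reactant as the data set optimised it on its own. The saddle point and the energies, at B3LYP-D3/TZVP, come from the RGD1 data set, which assigned the saddle point to this reaction with a trained classifier and reports no path followed from it at a DFT level; ours, on the data set's geometries, are the bond orders and charges, at B3LYP-D3(BJ)/def2-SVP. The calculation gives a barrier of 73.7 kcal/mol in electronic energy at B3LYP-D3/TZVP in the gas phase (above the reactant as the data set optimised it on its own). Between the two sides it gives a -0.8 kcal/mol reaction energy in electronic energy at B3LYP-D3/TZVP in the gas phase (between the molecules of the two sides, each as the data set optimised it on its own). For the way back it gives a reverse barrier of 74.5 kcal/mol in electronic energy at B3LYP-D3/TZVP in the gas phase (above the product as the data set optimised it on its own).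

You can now go through the items one at a time. On the barrier: the blind forecast of 62.0 kcal/mol for the barrier in electronic energy at B3LYP-D3/TZVP in the gas phase (above the reactant as the data set optimised it on its own) was 11.7 kcal/mol too low. On the forming bond of O3: the blind forecast of 1.97 Å for C9-O3 at the transition state was 0.10 Å too short, which counts as a hit. On its breaking bond: the forecast of 1.93 Å for C7-O3 was 0.09 Å too short, which counts as a hit. On the look of the saddle point: the blind forecast that the transition state would be central holds: this is a central transition state.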